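Start with what the drawing shows. The reactant `C[C@@H]1[C@H]([CH3:8])[C:5](=O)[NH:9]1` is a four-membered ring that holds an amide: the carbonyl carbon C5 is bonded to the ring nitrogen N9, which carries one hydrogen. The ring carbon next to C5 bears the methyl group C8, and H8 is one of the hydrogens of that methyl group. The ring carbon next to N9 bears a second methyl group, which takes no part in the reaction.

The product `C[C@H]([C@H]1[C:5](=O)[CH2:8]1)[NH2:9]` has a different skeleton. C8 is now bonded to C5, and the two sit with the old ring carbon between them in a three-membered ring that keeps the carbonyl group. N9 has left C5 and hangs outside that ring as a primary amine on the carbon that carries the untouched methyl group. Reading one drawing against the other gives four changes. C5-C8 forms and N9-H8 forms. C8-H8 breaks and N9-C5 breaks. At the saddle point the reacting atoms C5, C8, H8 and N9 make a ring of four atoms.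

A methyl hydrogen has to travel to nitrogen while the amide bond opens and a new ring closes. How high is the barrier for that, and how does the number differ from one level to another?

A word on conventions comes before any energy: what follows is electronic energy at B3LYP-D3(BJ)/def2-SVP in the gas phase wherever nothing else is named, with each barrier counted from the minimum at the reactant end of the path. The saddle point and the minima on both sides were optimised at that level, and the two other levels are single points on those structures.

For the climb out of the reactant, the barrier in electronic energy above the minimum at the reactant end of the path in the gas phase, always with the saddle point and the minima on both sides as optimised at B3LYP-D3(BJ)/def2-SVP, comes to 92.1 kcal/mol at B3LYP-D3(BJ)/def2-SVP, 90.3 kcal/mol at M06-2X/def2-TZVP and 89.1 kcal/mol at ωB97M-V/def2-TZVP. What does the product cost against the reactant? At the geometry's own level the calculation gives a 39.4 kcal/mol reaction energy in electronic energy between the minima at the two ends of the path at B3LYP-D3(BJ)/def2-SVP in the gas phase.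

Now the other levels, one after another. For the barrier, in electronic energy in the gas phase, the change from B3LYP-D3(BJ)/def2-SVP to M06-2X/def2-TZVP//B3LYP-D3(BJ)/def2-SVP lowers the barrier, counted from the minimum at the reactant end of the path, by 1.8 kcal/mol. The step then comes with a 34.4 kcal/mol reaction energy in electronic energy between the minima at the two ends of the path at M06-2X/def2-TZVP//B3LYP-D3(BJ)/def2-SVP in the gas phase.

For the remaining level, in electronic energy in the gas phase, the change from B3LYP-D3(BJ)/def2-SVP to ωB97M-V/def2-TZVP//B3LYP-D3(BJ)/def2-SVP lowers the barrier, counted from the minimum at the reactant end of the path, by 3.0 kcal/mol. The computed result for the product side is a 36.5 kcal/mol reaction energy in electronic energy between the minima at the two ends of the path at ωB97M-V/def2-TZVP//B3LYP-D3(BJ)/def2-SVP in the gas phase.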